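Which groups sit at the reacting atoms can be read off the labelled reaction, `C[C:3](=[O:6])/[CH:7]=[C:8](/C1OCCO1)[CH3:9]>>C/[C:3]([OH:6])=[CH:7]/[C:8](C1OCCO1)=[CH2:9]`. The step drawn here, read from left to right, is a [1,5] sigmatropic shift of hydrogen from a methyl group, cis to the carbonyl group, to the oxygen of an enone or enal, giving a dienol.

What is the reactant? It is a neutral enone. C3 is its carbonyl carbon, bonded to O6, to a methyl group and to C7. C7 bears one hydrogen and is doubly bonded to C8. C8 carries C9, the methyl group that holds H9, and a cyclic acetal, joined through the acetal carbon that stands between the two ring oxygens. That acetal ring has five atoms.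

How are the donor carbon and the receiving oxygen linked? The chain joining C9 to O6 runs through C8, C7 and C3.

Which bonds change? H9-C9 breaks and H9-O6 forms. C3-O6 drops to a single bond and C7-C3 rises to a double bond. C8-C7 drops to a single bond and C9-C8 rises to a double bond.

What is new in the dienol? O6 bears the former H9 as a hydroxyl group on C3, and C9 is a methylene end on C8.

The geometries come from B3LYP-D3(BJ)/def2-SVP; the barriers, electronic energies in the gas phase, count from the reactant at its lowest located minimum. 30.8 kcal/mol at M06-2X/def2-TZVP, 31.3 kcal/mol at ωB97M-V/def2-TZVP: this step's barrier moves by +0.5 kcal/mol between the two. The moves of 225 steps computed alike in its class have the median +0.5 kcal/mol; between +0.2 kcal/mol and +0.8 kcal/mol fall eight of ten moves: this step lies inside that span. For a next step of this class computed alike, add the class's median to its barrier at M06-2X/def2-TZVP and allow 0.3 kcal/mol either way for the barrier at ωB97M-V/def2-TZVP: eight of ten or more of the steps counted came within the allowance. Taken as it is, this step's barrier at M06-2X/def2-TZVP misses the one at ωB97M-V/def2-TZVP by 0.5 kcal/mol; once the median is added the distance is 0.0 kcal/mol (the sum: 31.3 kcal/mol): within the allowance. This step is one of the 225 steps counted.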